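How does the four-membered ring of `CCC[C@@:8]1(C)[CH:3]=[CH:4][C:5]1=O` open, and how high is the barrier on each of the two paths that lead from it to an open chain?

Both paths start from the same ring, and the two drawings carry opposite handedness at C8. The drawn rings are mirror images, and either enantiomer can take either path. In this ring C8 bears a propyl group and a methyl group, C5 bears the oxygen, and C3 and C4 share the ring double bond. The Z-alkene path is drawn as `CCC[C@@:8]1(C)[CH:3]=[CH:4][C:5]1=O>>CCC/[C:8](C)=[CH:3]\[CH:4]=[C:5]=O`, and the E-alkene path as `CCC[C@:8]1(C)[CH:3]=[CH:4][C:5]1=O>>CCC/[C:8](C)=[CH:3]/[CH:4]=[C:5]=O`.

Each path makes the same changes. C5-C8 breaks, C5-C4 rises to a double bond, C3-C8 rises to a double bond, and C4-C3 drops to a single bond. The ring is gone at the end, and C5 stands in the middle of a ketene unit, between C4 and the oxygen.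

What differs is the name of the path, and that name is read off the product. In the Z-alkene, the propyl group stands on the same side of the C3-C8 double bond as C4. In the E-alkene, the propyl group stands across that double bond from C4, and the methyl group takes its place.

Three questions are open. How far has C5-C8 stretched at each transition state? How high is each barrier? Does anything set the two transition states apart?

Bond orders are Wiberg bond orders in the IAO basis, at B3LYP-D3(BJ)/def2-SVP. Along the Z-alkene path, the optimised saddle point has a C5-C8 distance of 2.12 Å at the Z-alkene transition state. Along the E-alkene path, the calculation finds a C5-C8 distance of 2.10 Å at the E-alkene transition state.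

Now the energies. What follows is electronic energy at ωB97M-V/def2-TZVP on geometries from B3LYP-D3(BJ)/def2-SVP in the gas phase, with each barrier counted from the reactant at its lowest located minimum, wherever nothing else is named. For the two barriers, the barrier in electronic energy above the reactant at its lowest located minimum at ωB97M-V/def2-TZVP//B3LYP-D3(BJ)/def2-SVP in the gas phase on the E-alkene path, 31.6 kcal/mol, and that on the Z-alkene path, 31.4 kcal/mol, are about the same.

How wide is the gap between them? In the calculation, the barrier in electronic energy above the reactant at its lowest located minimum at ωB97M-V/def2-TZVP//B3LYP-D3(BJ)/def2-SVP in the gas phase of the Z-alkene path and that of the E-alkene path lie 0.2 kcal/mol apart, which counts as about the same. The Z-alkene path and the E-alkene path lie too close to name a winner.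

What sets the two transition states apart? Placed side by side, C5-C8 at the E-alkene transition state, 2.10 Å, and that bond at the Z-alkene transition state, 2.12 Å, are about the same. As for the position of the saddle point along the path, the transition state is central in both paths.

How do the two open chains compare with the ring they come from? For the two products, the reaction energy in electronic energy between the reactant and the product, each at its lowest located minimum at ωB97M-V/def2-TZVP//B3LYP-D3(BJ)/def2-SVP in the gas phase on the E-alkene path, -3.2 kcal/mol, and that on the Z-alkene path, -3.1 kcal/mol, are about the same.

The last question concerns the level used for the geometries, and there the barrier in electronic energy above the reactant at its lowest located minimum at B3LYP-D3(BJ)/def2-SVP in the gas phase on the E-alkene path, 27.8 kcal/mol, and that on the Z-alkene path, 27.7 kcal/mol, are about the same.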